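Notes for later.

`O=[N+]([O-])c1cccc([C@H:1]2[CH:9]=[CH:8][CH2:7][S@:6](=O)[O:2]2)c1>>O=[N+]([O-])c1cccc(/[CH:1]=[CH:9]/[CH:8]=[CH2:7])c1.O=[S:6]=[O:2]`

`COC[C@@H:1]1[CH:9]=[CH:8][CH2:7][S@@:6](=O)[O:2]1>>COC/[CH:1]=[CH:9]/[CH:8]=[CH2:7].O=[S:6]=[O:2]`

One class holds both reactions shown: taken from left to right as drawn, either one is a retro-hetero-Diels-Alder loss of sulfur dioxide from a sultine to a diene.

One change separates the two drawings: the 3-nitrophenyl member carries a 3-nitrophenyl group on C1, and the methoxymethyl member carries a methoxymethyl group there. Left-hand side of each: a single molecule, a six-membered ring running C1, O2, S6, C7, C8, C9 and back to C1, with a further oxygen on S6 and a double bond at C8-C9. Right-hand side of each: two molecules, an open-chain diene with its carbons in the order C1, C9, C8, C7, and sulfur dioxide, made of S6, O2 and that further oxygen. Two bonds break, alike in both members: C7-S6 and C1-O2. C7-C8 rises to a double bond, C9-C1 rises to a double bond and O2-S6 rises to a double bond, while C8-C9 drops to a single bond. The varied group sits directly on C1, an atom whose bonds change: on the left on the ring carbon that holds O2, on the right on the end of the diene. The 3-nitrophenyl group is joined to C1 through a carbon of its benzene ring, and the nitro group stands two ring bonds away from that carbon. The methoxymethyl group is joined to C1 through its methylene carbon, and its oxygen is the next atom along.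

In the solvent model no structure is relaxed again: reactants and products stand as optimised in the gas phase; only the medium changes; the reaction energies stay electronic and at B3LYP-D3(BJ)/def2-SVP; right-hand side less left-hand side, taken between the separate, relaxed molecules of the two sides: that is either member's reaction energy; a difference of 1.0 kcal/mol or less is too close to call; above that, the lower reaction energy is the more negative or less positive one.

The reaction energies in the gas phase are 9.3 kcal/mol (the 3-nitrophenyl member) and 15.5 kcal/mol (the methoxymethyl member); the two differ by 6.2 kcal/mol, with the 3-nitrophenyl member the lower.

In a conductor-like polarizable continuum model of acetonitrile the reaction energy of the 3-nitrophenyl member is 9.9 kcal/mol and that of the methoxymethyl member 16.0 kcal/mol; the two differ by 6.1 kcal/mol, with the 3-nitrophenyl member the lower.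

Run the methoxymethyl member's reaction forwards and the 3-nitrophenyl member's backwards, on paper: the energy of that exchange is the methoxymethyl member's reaction energy less the 3-nitrophenyl member's.

As the medium changes, the 3-nitrophenyl member's reaction energy shifts by +0.6 kcal/mol, the methoxymethyl member's by +0.5 kcal/mol; with its sign, the difference is +6.2 kcal/mol before and +6.1 kcal/mol after the change, 0.1 kcal/mol apart.

The count for this class covers 240 pairs built from 221 reactions: 0.3 kcal/mol is the median size of a difference's change, 0.6 kcal/mol that of a reaction energy's shift; in eight pairs out of ten the change is 0.7 kcal/mol or less; ranking is possible in the gas phase for 132 pairs: in the conductor-like model of acetonitrile the ranking comes out the same in 120, opposite in none, too close to call in 12; that count includes this pair.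

If a further pair from the class is to be judged, take the difference in the conductor-like model of acetonitrile to be its value in the gas phase: within 0.7 kcal/mol of that value eight times out of ten; in 120 of the 132 ranked pairs the lower member stays the same; for a single reaction energy the median shift is 0.6 kcal/mol, two times the difference's 0.3 kcal/mol or more; the counts compare one setting with the other and give no verdict on the continuum model.

This pair's own difference changes by 0.1 kcal/mol between the two settings, within the rule's 0.7 kcal/mol; in the gas phase as in the conductor-like model of acetonitrile, the lower reaction energy belongs to the 3-nitrophenyl member.

How often such an estimate holds was counted on some computed cases of the class; for further cases it may hold less often.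

A basis as small as def2-SVP describes oxidised sulfur poorly. On the same geometries the more reliable ωB97M-V/def2-TZVP gives gas-phase reaction energies of +6.1 kcal/mol for the 3-nitrophenyl member and +9.6 kcal/mol for the methoxymethyl member.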